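Question: for the step `C#[C:5][C:8](=O)[O:7][C:2](=O)O>>C#[C:5][C:2](=O)O.O=[C:8]=[O:7]`, how high is the barrier, and what do the changing bonds and the transition state look like?

The forecaster could see the structures, the bonds that change and what was asked, and it could see no number of the calculation. Anyone can read the following off the drawing. In the reactant the alkyne carbon C5 is bonded to the acyl carbon C8. C8 carries a doubly bonded oxygen and the bridging oxygen O7, and O7 is bonded to C2. C2 carries a doubly bonded oxygen and a hydroxyl group. In the products C5 is bonded to C2, which keeps those two oxygens and is now the acid carbon of `C#[C:5][C:2](=O)O`. C8 leaves with O7 and its own oxygen as `O=[C:8]=[O:7]`. So C2-C5 forms, C8-C5 breaks, C2-O7 breaks, and C8-O7 rises to a double bond. One bond forms and two break, while the fourth bond only changes its order. The reacting atoms C5, C8, O7 and C2 make up a ring of four atoms at the transition state.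

From the structures one would expect C5 to slide across from C8 to C2 inside that ring. The forecaster reasoned that a four-centre shift of this kind would be poorly aligned. It reasoned that C5 would have to be partly bonded to two carbons at once. The forecaster thought that the linear alkynyl carbon and its pi system could spread the developing partial bonds. It judged that the strongly electrophilic carbonate carbon should lower the cost somewhat. The forecaster argued that the driving force from releasing carbon dioxide would arrive only past the transition state. The forecaster concluded that the barrier should lie well above those of ordinary polar steps. For the geometry it expected C5 to sit roughly midway between C8 and C2. Both partial bonds should be stretched, with C8-C5 slightly shorter than C2-C5. The forecaster concluded that the transition state should be central.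

Now the energies. By convention, barriers are counted from the minimum at the reactant end of the path; unless something else is named they are given in electronic energy, in the gas phase, at ωB97M-V/def2-TZVP//B3LYP-D3(BJ)/def2-SVP. The step as a whole has a reaction energy in electronic energy between the minima at the two ends of the path at ωB97M-V/def2-TZVP//B3LYP-D3(BJ)/def2-SVP in the gas phase that comes to -17.2 kcal/mol. How high is the climb on the way there? The calculation gives a barrier of 62.4 kcal/mol in electronic energy above the minimum at the reactant end of the path at ωB97M-V/def2-TZVP//B3LYP-D3(BJ)/def2-SVP in the gas phase. The blind forecast of 46.0 kcal/mol for the barrier in electronic energy above the minimum at the reactant end of the path at ωB97M-V/def2-TZVP//B3LYP-D3(BJ)/def2-SVP in the gas phase came out 16.4 kcal/mol too low.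

Next comes the geometry, starting with the bond that C5 acquires. The optimised structures have C2-C5 measuring 1.46 Å at the product end of the path and C2-C5 measuring 1.75 Å at the transition state. The forecast of 2.05 Å for C2-C5 came out 0.30 Å too long.

What of the bond that C5 gives up? Here the computed geometries show C8-C5 measuring 1.45 Å at the reactant end of the path and C8-C5 measuring 1.66 Å at the transition state. The forecast of 1.95 Å for C8-C5 came out 0.29 Å too long. Set side by side, C2-C5 at the transition state, 1.75 Å, is longer than C8-C5, 1.66 Å.

The other bond in the ring that breaks is the one from C2 to the bridging oxygen, with C2-O7 measuring 1.36 Å at the reactant end of the path and C2-O7 measuring 1.86 Å at the transition state.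

Lengths alone leave open how far each bond has come, so bond orders and charges are the next question. Here the charges are IAO charges and the bond orders are of Wiberg's kind, in the IAO basis, at B3LYP-D3(BJ)/def2-SVP. On the migrating carbon the path has a charge of -0.08 e on C5 at the reactant end of the path and a charge of -0.14 e on C5 at the transition state. The bridging oxygen carries a charge of -0.32 e on O7 at the reactant end of the path and a charge of -0.44 e on O7 at the transition state.

The saddle point itself carries a bond order of 0.54 for C2-C5, a bond order of 0.66 for C8-C5 and a bond order of 0.35 for C2-O7. The bond on its way into carbon dioxide has a bond order of 1.38 for C8-O7. Of the two bonds that break, the bond order of C2-O7 at the transition state, 0.35, is smaller than that of C8-C5, 0.66.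

How far has each bond come at that point? C2-C5 stands at 54% of its change in bond order at the transition state. C8-C5 stands at 36% of its change in bond order. C2-O7 stands at 65% of its change in bond order. Put in pairs, C2-C5 is further along than C8-C5 at the transition state, and at the transition state, C2-O7 is further along than C8-C5. On average the three forming and breaking bonds stand at 52% of their change in bond order at the transition state. Along the path the bonds change in one stage. The blind forecast that the transition state would be central holds: the saddle point is central.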